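Start with what is drawn. The diene `O=[N+]([O-])/[CH:8]=[CH:5]/[CH:4]=[CH2:3]` carries its nitro group on C8, one terminal carbon, and C3 at the other end is a bare methylene. The dienophile `O=C(C(F)(F)F)[CH:9]=[CH2:2]` carries a trifluoroacetyl group on C9, and its neighbour C2 is again a methylene end. Two bonds form on every path, and the reacting atoms make a ring of six atoms at the transition state, with the trifluoroacetyl carbonyl group s-cis to the C9-C2 double bond on all four. The fork is about which ends meet. In the meta pairing, C3-C9 and C8-C2 form, and the two substituents land on ring carbons with C2 between them. In the ortho pairing, C3-C2 and C8-C9 form, and the two substituents land on neighbouring ring carbons. Either way, C4-C5 rises to a double bond, and C3-C4, C5-C8 and C9-C2 each drop to a single bond. Each pairing comes in an endo and an exo form. The exo meta path ends in `O=C([C@@H]1CC=C[C@@H]([N+](=O)[O-])C1)C(F)(F)F`, the endo ortho path in `O=C([C@H]1CCC=C[C@H]1[N+](=O)[O-])C(F)(F)F`, the endo meta path in `O=C([C@H]1CC=C[C@@H]([N+](=O)[O-])C1)C(F)(F)F` and the exo ortho path in `O=C([C@H]1CCC=C[C@@H]1[N+](=O)[O-])C(F)(F)F`.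

From the structures alone, the forecaster reasoned that the nitro group would drain density mostly from C8 and C5. It mistook C3 for the most nucleophilic carbon of the diene, though the conjugated nitro group makes C3 the electrophilic end, and it reasoned that C2 should be the most electrophilic carbon of the dienophile. On that basis, the forecaster expected that the strongest bonding would come from C3 reaching toward C2. It reasoned on the same basis that the meta pairing would be a poorer match of ends. The forecaster thought that the carbonyl would gain a stabilizing overlap in the endo approach. It judged that the ortho regiochemistry would dominate the ordering and that the endo approach would refine it within each pair.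

The level is ωB97M-V/def2-TZVP//B3LYP-D3(BJ)/def2-SVP in the gas phase and the energies are given in electronic energy, unless something else is named; a barrier is counted from the separated molecules. The blind forecast that the barriers would rise in the order the endo ortho path, the exo ortho path, the endo meta path and the exo meta path does not hold: in rising order of the barrier in electronic energy above the separated molecules at ωB97M-V/def2-TZVP//B3LYP-D3(BJ)/def2-SVP in the gas phase: the endo meta path, 13.6 kcal/mol, and the endo ortho path, 14.4 kcal/mol, about the same; the exo meta path, 15.5 kcal/mol, and the exo ortho path, 16.5 kcal/mol, about the same.

Now the two endo paths side by side: the barrier in electronic energy above the separated molecules at ωB97M-V/def2-TZVP//B3LYP-D3(BJ)/def2-SVP in the gas phase of the endo ortho path and that of the endo meta path lie 0.8 kcal/mol apart, which counts as about the same. The endo meta path and the endo ortho path lie too close to name a winner. Within the meta pair, the barrier in electronic energy above the separated molecules at ωB97M-V/def2-TZVP//B3LYP-D3(BJ)/def2-SVP in the gas phase of the endo meta path lies 1.9 kcal/mol below that of the exo meta path.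

Next, the transition states themselves, one pairing at a time. Bond orders are Wiberg bond orders in the IAO basis, at B3LYP-D3(BJ)/def2-SVP. The transition state is early in all four paths.

Begin with the exo meta path, where C3-C9 and C8-C2 are the bonds to watch. The optimised structure has 2.46 Å for C3-C9 and 2.09 Å for C8-C2 at the transition state of the exo meta path. C3-C9 has covered 27% of the way to its product bond order, while C8-C2 has covered 42% of the way to its product bond order. The endo meta path involves C3-C9 and C8-C2 as well, and its geometry shows 2.52 Å for C3-C9 and 2.06 Å for C8-C2 at the transition state of the endo meta path. C3-C9 has covered 23% of the way to its product bond order, while C8-C2 has covered 46% of the way to its product bond order. How do the two bonds compare on the meta side? Here at the transition state of the exo meta path, C8-C2 is further along than C3-C9, and at the transition state of the endo meta path, C8-C2 is further along than C3-C9.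

On the ortho side the bonds to watch are C3-C2 and C8-C9. The endo ortho path shows 2.01 Å for C3-C2 and 2.64 Å for C8-C9 at the transition state of the endo ortho path. C3-C2 has covered 48% of the way to its product bond order, while C8-C9 has covered 17% of the way to its product bond order. For the exo ortho path the distances are 2.06 Å for C3-C2 and 2.54 Å for C8-C9 at the transition state of the exo ortho path. C3-C2 has covered 45% of the way to its product bond order, while C8-C9 has covered 22% of the way to its product bond order. Set beside each other, at the transition state of the endo ortho path, C3-C2 is further along than C8-C9, and at the transition state of the exo ortho path, C3-C2 is further along than C8-C9.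

That leaves the products. Each is a six-membered ring with one double bond, C4-C5, and the four differ in where the two substituents stand. In rising order of the reaction energy in electronic energy between the separate, relaxed molecules of the two sides at ωB97M-V/def2-TZVP//B3LYP-D3(BJ)/def2-SVP in the gas phase: the exo meta path, -47.8 kcal/mol, and the exo ortho path, -47.5 kcal/mol, about the same; the endo meta path, -46.0 kcal/mol, and the endo ortho path, -45.8 kcal/mol, about the same.

Does the reaction energy go along with the barrier here?

Among the four paths, in every pair that differs in both, the lower barrier in electronic energy above the separated molecules at ωB97M-V/def2-TZVP//B3LYP-D3(BJ)/def2-SVP in the gas phase goes with the higher reaction energy between the separate, relaxed molecules of the two sides.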